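When `C/[CH:3]=[CH:6]\[CH:7]=[O:2]` meets `C/[CH:4]=[CH:1]\c1ccco1`, can the barriers tell you which of four ring closures to pick? Look at the atoms before you touch any energy. The oxygen-bearing molecule offers a chain of four atoms, C3, C6, C7 and O2, with a methyl group on C3. The furan-bearing molecule offers a carbon-carbon double bond between C4 and C1, with a methyl group on C4 and the furan ring on C1. Two new bonds tie the ends of the chain to that pair, and a ring of six atoms closes.

Which end goes where? There are two answers. In path 1, drawn as `C/[CH:3]=[CH:6]\[CH:7]=[O:2].C/[CH:4]=[CH:1]\c1ccco1>>C[C@H:3]1[CH:6]=[CH:7][O:2][C@H:1](c2ccco2)[C@@H:4]1C`, C3-C4 and O2-C1 form, C6-C7 rises to a double bond, and C3-C6, C7-O2 and C4-C1 drop to single bonds. The oxygen ends up on the carbon that carries the furan ring. Path 2 makes the same two bonds, and here only the stereochemistry differs: path 1 is endo and path 2 is exo, with methyl as the reference group. Path 3, drawn as `C/[CH:3]=[CH:6]\[CH:7]=[O:2].C/[CH:4]=[CH:1]\c1ccco1>>C[C@@H:3]1[CH:6]=[CH:7][O:2][C@@H:4](C)[C@H:1]1c1ccco1`, turns the furan-bearing molecule round: C3-C1 and O2-C4 form, and the oxygen ends up on the carbon that carries the methyl group. Path 3 is endo, and path 4, with the same two new bonds, is exo.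

Two questions stay open. Does the way round change how far each bond has come at the transition state? And do the barriers set one path apart?

You need a yardstick for the bonds: charges are IAO charges and bond orders are Wiberg bond orders in the IAO basis, at B3LYP-D3(BJ)/def2-SVP. Take the two paths that link C3 to C4. C3-C4 has covered 55% of the way to its product bond order at the transition state of path 1, and O2-C1 has covered 19% of the way to its product bond order. C3-C4 has covered 58% of the way to its product bond order at the transition state of path 2, and O2-C1 has covered 19% of the way to its product bond order. Now take the two paths that link C3 to C1. C3-C1 has covered 44% of the way to its product bond order at the transition state of path 3, and O2-C4 has covered 37% of the way to its product bond order. C3-C1 has covered 44% of the way to its product bond order at the transition state of path 4, and O2-C4 has covered 39% of the way to its product bond order.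

How high does each transition state stand? For every energy that comes, the level is ωB97M-V/def2-TZVP//B3LYP-D3(BJ)/def2-SVP in the gas phase, the energies are given in electronic energy and a barrier is counted from the separated molecules, unless something else is named. The endo closure that links C3 to C4 comes to a barrier of 26.7 kcal/mol in electronic energy above the separated molecules at ωB97M-V/def2-TZVP//B3LYP-D3(BJ)/def2-SVP in the gas phase on path 1. Its exo twin shows a barrier of 27.6 kcal/mol in electronic energy above the separated molecules at ωB97M-V/def2-TZVP//B3LYP-D3(BJ)/def2-SVP in the gas phase on path 2. The endo closure that links C3 to C1 comes to a barrier of 27.1 kcal/mol in electronic energy above the separated molecules at ωB97M-V/def2-TZVP//B3LYP-D3(BJ)/def2-SVP in the gas phase on path 3. Its exo twin shows a barrier of 27.8 kcal/mol in electronic energy above the separated molecules at ωB97M-V/def2-TZVP//B3LYP-D3(BJ)/def2-SVP in the gas phase on path 4.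

Now put paths 1 and 3 next to each other: the barrier in electronic energy above the separated molecules at ωB97M-V/def2-TZVP//B3LYP-D3(BJ)/def2-SVP in the gas phase of path 3 and that of path 1 lie 0.4 kcal/mol apart, which counts as about the same. Can you name one of them? Path 1 and path 3 lie too close to name a winner. Across the four paths you find a range of 1.1 kcal/mol between the lowest and the highest value of the barrier in electronic energy above the separated molecules at ωB97M-V/def2-TZVP//B3LYP-D3(BJ)/def2-SVP in the gas phase in the series. And paths 1 and 4? The barrier in electronic energy above the separated molecules at ωB97M-V/def2-TZVP//B3LYP-D3(BJ)/def2-SVP in the gas phase on path 4, 27.8 kcal/mol, is higher than that on path 1, 26.7 kcal/mol. And paths 2 and 4? The barrier in electronic energy above the separated molecules at ωB97M-V/def2-TZVP//B3LYP-D3(BJ)/def2-SVP in the gas phase on path 4, 27.8 kcal/mol, and that on path 2, 27.6 kcal/mol, are about the same.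

What separates the transition states? Which new bond has come further on the paths that link C3 to C4? At the transition state of path 1, O2-C1 is less advanced than C3-C4, and C3-C4 is further along than O2-C1 at the transition state of path 2. Where does each transition state stand on its way to the product? The transition state of path 1 is early, and the transition state of path 2 is early. The transition state of path 3 is central, and the transition state of path 4 is central.

Look at the charges in the two endo closures. The carbon that meets O2 carries -0.06 e on C1 at the transition state of path 1 and 0.02 e on C4 at the transition state of path 3. The carbon that meets C3 carries -0.12 e on C4 at the transition state of path 1 and -0.18 e on C1 at the transition state of path 3.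

What about the products? In rising order of the reaction energy in electronic energy between the separate, relaxed molecules of the two sides at ωB97M-V/def2-TZVP//B3LYP-D3(BJ)/def2-SVP in the gas phase: path 4, -31.9 kcal/mol, and path 3, -31.8 kcal/mol, about the same; path 1, -29.6 kcal/mol, and path 2, -29.0 kcal/mol, about the same.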